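`N#Cc1cccc(/[CH:2]=[CH:3]/[CH2:1][O:7][CH:9]=[CH2:8])c1>>N#Cc1cccc([C@H:2]([CH2:8][CH:9]=[O:7])[CH:3]=[CH2:1])c1`

`N#CC/[CH:2]=[CH:3]/[CH2:1][O:7][CH:9]=[CH2:8]>>N#CC[C@H:2]([CH2:8][CH:9]=[O:7])[CH:3]=[CH2:1]`

The two reactions shown share their class: either one, taken from left to right as drawn, is a Claisen-type [3,3]-sigmatropic rearrangement of an allyl vinyl or allyl aryl ether, sulfide or amine.

Both reactions share one chain of six labelled atoms, running C2, C3, C1, O7, C9, C8 along the left-hand side. On that side, in the 3-cyanophenyl member and the cyanomethyl member alike, C2 and C3 are the carbons of a double bond, C1 is a methylene carbon, O7 joins C1 to C9, and C9 and C8 are the carbons of a vinyl group. The right-hand side of each member is an open-chain aldehyde with a terminal vinyl group: C9 is the aldehyde carbon, C8 is a methylene carbon joining it to C2, and C3 and C1 are the vinyl carbons. The new bond C8-C2 forms, and O7-C1 breaks. C9-O7 and C1-C3 each rise to a double bond; C8-C9 and C3-C2 each drop to a single bond. The one group changed is the substituent on C2. In the 3-cyanophenyl member it is a benzene ring bonded to C2 through one ring carbon, with the cyano group at the meta position of that ring. In the cyanomethyl member it is a methylene carbon bonded to C2 and bearing the cyano group. On both sides of each reaction this group stands directly on C2, an atom whose bonds change, and the cyano group stands on no labelled atom.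

Only the level changes; the reaction energies stay electronic and in the gas phase; the structures of reactants and products were optimised once, at B3LYP-D3(BJ)/def2-SVP, and both levels use them; lower means further towards the negative; at 1.0 kcal/mol or less apart, two reaction energies are too close to call; either member's reaction energy is a difference between the reactant and the product, each at its lowest located minimum: right-hand side less left-hand side.

At B3LYP-D3(BJ)/def2-SVP, -12.1 kcal/mol is computed as the reaction energy of the 3-cyanophenyl member, -17.5 kcal/mol as that of the cyanomethyl member; the two differ by 5.4 kcal/mol, with the cyanomethyl member the lower.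

The 3-cyanophenyl member has a reaction energy of -14.2 kcal/mol at ωB97M-V/def2-TZVP, the cyanomethyl member one of -18.1 kcal/mol; the two differ by 3.9 kcal/mol, with the cyanomethyl member the lower.

Run the cyanomethyl member's reaction forwards and the 3-cyanophenyl member's backwards, on paper: the energy of that exchange is the cyanomethyl member's reaction energy less the 3-cyanophenyl member's.

Between B3LYP-D3(BJ)/def2-SVP and ωB97M-V/def2-TZVP the shifts in reaction energy are -2.1 kcal/mol for the 3-cyanophenyl member, -0.6 kcal/mol for the cyanomethyl member; the difference between the two changes by 1.5 kcal/mol, from -5.4 kcal/mol to -3.9 kcal/mol.

The count for this class covers 1,459 pairs built from 1,490 reactions: a reaction energy shifts by 1.1 kcal/mol in the median, a difference by 0.7 kcal/mol (sizes only); eight in ten differences change by 1.5 kcal/mol at most; ranking is possible at B3LYP-D3(BJ)/def2-SVP for 1,071 pairs: at ωB97M-V/def2-TZVP the ranking comes out the same in 929, opposite in 1, too close to call in 141; this pair is part of that count.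

Looking ahead to the next pair of this class, take the difference as it stands at B3LYP-D3(BJ)/def2-SVP and use that value at ωB97M-V/def2-TZVP: eight pairs out of ten stay within 1.5 kcal/mol; in 929 of the 1,071 ranked pairs the lower member stays the same; for a single reaction energy the median shift is 1.1 kcal/mol, above the difference's 0.7 kcal/mol yet under two times that; agreement between the two settings is counted; the accuracy of either level is a separate matter.

In this pair the difference changes by 1.5 kcal/mol, within the rule's 1.5 kcal/mol; the cyanomethyl member stays the lower member, at B3LYP-D3(BJ)/def2-SVP and at ωB97M-V/def2-TZVP.

How often such an estimate holds was counted on some computed cases of the class; for further cases it may hold less often.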